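Question: what does the barrier of this step amount to, and how does its number depend on the kind of energy and on the point from which it is counted?

The step as drawn is `CS[C:5](=[S:3])[O:1][c:8]1ccccc1C#N>>CS[C:5]([S:3][c:8]1ccccc1C#N)=[O:1]`. C8 is a ring carbon of a benzene ring, and the ring carbon next to it carries the cyano group. C8 is bonded to O1, and O1 is bonded to C5. C5 also carries the methylthio group and is double-bonded to S3. On the product side, C8 is bonded to S3 and C5 is double-bonded to O1. C8-S3 forms and C8-O1 breaks, while O1-C5 rises to a double bond and C5-S3 drops to a single bond. As drawn, from left to right, this step is a 1,3 shift of an aryl group from oxygen to sulfur in O-aryl thiono compounds.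

How high does the saddle point stand? Which number does each kind of energy give for that same saddle point? From which minimum is the count made? Where does the step lead?

The level is ωB97M-V/def2-TZVP//B3LYP-D3(BJ)/def2-SVP in the gas phase, the energies are given in electronic energy and a barrier is counted from the reactant at its lowest located minimum, unless something else is named. The calculation places the saddle point at a barrier of 38.9 kcal/mol at ωB97M-V/def2-TZVP//B3LYP-D3(BJ)/def2-SVP in the gas phase, in electronic energy, above the reactant at its lowest located minimum.

Zero-point energy is the first term to bring in. With it, the step has a barrier of 37.1 kcal/mol at ωB97M-V/def2-TZVP//B3LYP-D3(BJ)/def2-SVP in the gas phase, in electronic energy with zero-point energy, above the reactant at its lowest located minimum. Going from electronic energy to electronic energy with zero-point energy at B3LYP-D3(BJ)/def2-SVP in the gas phase lowers the barrier, counted from the reactant at its lowest located minimum, by 1.8 kcal/mol.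

Enthalpy comes next, and the step then shows a barrier of 37.1 kcal/mol at ωB97M-V/def2-TZVP//B3LYP-D3(BJ)/def2-SVP in the gas phase, in enthalpy, above the reactant at its lowest located minimum. The harmonic free energy comes out as a barrier of 37.7 kcal/mol at ωB97M-V/def2-TZVP//B3LYP-D3(BJ)/def2-SVP in the gas phase, in free energy (harmonic, 1 atm), above the reactant at its lowest located minimum. Going from electronic energy to free energy (harmonic, 1 atm) at B3LYP-D3(BJ)/def2-SVP in the gas phase lowers the barrier, counted from the reactant at its lowest located minimum, by 1.2 kcal/mol.

The treatment of the low modes is the next choice. Treated after Grimme, they give a barrier of 37.2 kcal/mol at ωB97M-V/def2-TZVP//B3LYP-D3(BJ)/def2-SVP in the gas phase, in free energy (low modes after Grimme, 1 atm), above the reactant at its lowest located minimum.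

The standard state of a free energy is the reference pressure or concentration at which every species is taken to stand, and for a dissolved species it is a fixed concentration. On the concentration standard state, the harmonic treatment gives a barrier of 37.7 kcal/mol at ωB97M-V/def2-TZVP//B3LYP-D3(BJ)/def2-SVP in the gas phase, in free energy (harmonic, 1 M), above the reactant at its lowest located minimum. The treatment after Grimme on that same standard state gives a barrier of 37.2 kcal/mol at ωB97M-V/def2-TZVP//B3LYP-D3(BJ)/def2-SVP in the gas phase, in free energy (low modes after Grimme, 1 M), above the reactant at its lowest located minimum.

The count has so far started from the reactant at its lowest located minimum. The minimum at the reactant end of the path is a starting point of its own. Counted from there, the step has a barrier of 38.9 kcal/mol at ωB97M-V/def2-TZVP//B3LYP-D3(BJ)/def2-SVP in the gas phase, in electronic energy, above the minimum at the reactant end of the path.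

The product end of the path remains. The step has a reaction energy of -12.5 kcal/mol at B3LYP-D3(BJ)/def2-SVP in the gas phase, in electronic energy, between the minima at the two ends of the path. The step also has a reaction energy of -14.9 kcal/mol at ωB97M-V/def2-TZVP//B3LYP-D3(BJ)/def2-SVP in the gas phase, in electronic energy, between the minima at the two ends of the path.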